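Which bonds have to be made and broken to get from left to right in `CS[C:1](=[S:3])[O:2][C@@H:9](C(C)(C)C)[CH3:8]>>CS[C:1]([SH:3])=[O:2].CC(C)(C)[CH:9]=[CH2:8]`?

As drawn, from left to right, this step is a Chugaev elimination.

One bond has to be made, H8-S3, and two have to be broken, H8-C8 and C9-O2. Three other bonds change their order: C8-C9 rises to a double bond, O2-C1 rises to a double bond, and C1-S3 drops to a single bond.

Now look at what these atoms carry in the reactant, which is a single molecule. C1 bears a methylsulfanyl group, a double bond to S3 and a single bond to O2. O2 links C1 to C9. C9 is a stereocentre and carries one hydrogen, a tert-butyl group and C8. C8 is a methyl carbon, and H8 is one of its three hydrogens. The carbon of the tert-butyl group that is joined to C9 bears no hydrogen, and C8 is the one carbon next to C9 that has any.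

At the saddle point the reacting atoms form a ring of six atoms: H8, S3, C1, O2, C9 and C8.

The single molecule ends up as two. One product is `CS[C:1](=[O:2])[SH:3]`, where C1 still bears its methylsulfanyl group and S3 now bears the former H8. The other is `[CH2:8]=[CH:9]C(C)(C)C`, an alkene with its new double bond between C8 and C9; C9 still bears the tert-butyl group and C8 has two hydrogens left.

Both barriers are electronic energies in the gas phase, counted from the reactant at its lowest located minimum, on geometries from B3LYP-D3(BJ)/def2-SVP. This step's barrier reads 31.3 kcal/mol at B3LYP-D3(BJ)/def2-SVP and 37.5 kcal/mol at ωB97M-V/def2-TZVP, a move by +6.2 kcal/mol. Its class, 73 steps computed alike, has a median of +6.2 kcal/mol for that change, with eight of ten from +5.4 kcal/mol to +7.7 kcal/mol: this step lies inside that span. For a next step of this class computed alike: add the class's median to the barrier at B3LYP-D3(BJ)/def2-SVP and allow for 1.5 kcal/mol: in eight of ten or more of these steps the sum lay that near the barrier at ωB97M-V/def2-TZVP. On this step itself 31.3 kcal/mol with the median added gives 37.5 kcal/mol, 0.0 kcal/mol from the 37.5 kcal/mol at ωB97M-V/def2-TZVP: within that allowance; taken as it is, the barrier at B3LYP-D3(BJ)/def2-SVP misses that at ωB97M-V/def2-TZVP by 6.2 kcal/mol; this step is one of the 73 steps counted.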